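`C[C:5](C)=[C:4]=O.CC(C)OC[C:8]#[CH:9]`

Two methyl groups sit on C5 of the ketene `C[C:5](C)=[C:4]=O`, and C4, the middle atom of its cumulated chain, carries a doubly bonded oxygen atom and nothing else beyond C5. The alkyne `CC(C)OC[C:8]#[CH:9]` joins C8 and C9 by a triple bond. C9 is the terminal carbon and bears one hydrogen atom. C8 bears a methylene group, which stands between C8 and an ether oxygen carrying an isopropyl group. The reaction as drawn is `C[C:5](C)=[C:4]=O.CC(C)OC[C:8]#[CH:9]>>CC(C)OC[C:8]1=[CH:9][C:4](=O)[C:5]1(C)C`. The step drawn here, read from left to right, is a [2+2] cycloaddition of a ketene with an alkyne to a cyclobutenone. Two new carbon-carbon bonds join the molecules. C5-C8 forms between the carbon bearing the two methyl groups and the alkyne carbon bearing the methylene group. C4-C9 forms between the carbonyl carbon of the ketene and the terminal alkyne carbon. C5-C4 drops to a single bond, and C9-C8 drops from a triple to a double bond. The carbon-oxygen double bond at C4 stands on both sides of the arrow, and the isopropyl ether chain passes through unchanged. Every atom of both reactants ends up in the one product, with nothing lost. New in that product is a four-membered carbocycle of C4, C5, C8 and C9: C4 is now a ring ketone carbon, C5 a quaternary ring carbon with both methyl groups, C8 an alkene carbon with the methylene group, and C9 an alkene carbon with its hydrogen. The geometries come from B3LYP-D3(BJ)/def2-SVP; the barriers, electronic energies in the gas phase, count from the separated molecules. Between B3LYP/def2-SVP and B3LYP-D3(BJ)/def2-SVP this step's barrier moves by -7.9 kcal/mol: from 26.0 kcal/mol to 18.1 kcal/mol. Its class, 33 steps computed alike, has a median of -6.1 kcal/mol for that change, with eight of ten from -8.1 kcal/mol to -4.7 kcal/mol: this step lies inside that span. What to allow for on a next step of this class computed alike: 2.0 kcal/mol around the barrier at B3LYP/def2-SVP with the class's median added, as in eight of ten or more of these steps. For this step the sum is 19.9 kcal/mol and the barrier at B3LYP-D3(BJ)/def2-SVP 18.1 kcal/mol: 1.8 kcal/mol apart, within the allowance; with nothing added the two barriers lie 7.9 kcal/mol apart; this step is itself among the 33 steps counted.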